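Bonds to make and break, as drawn in `C[B:8](C)[CH2:5]/[CH:6]=[CH:1]/C(F)(F)F>>C[B:8](C)[C@H:1](C(F)(F)F)[CH:6]=[CH2:5]`: B8-C1 forms and B8-C5 breaks. That is the whole job for boron. It starts on C5, a methylene end of the chain, and finishes on C1, the carbon that carries the trifluoromethyl group. The two methyl groups on boron ride along and take part in no bond change. Nothing is added and nothing leaves, so starting material and product are isomers, the same atoms joined up differently.

Now the carbon chain. In `C[B:8](C)[CH2:5]/[CH:6]=[CH:1]/C(F)(F)F` the double bond lies between C6 and C1 and is drawn trans, while C5 is a saturated carbon holding boron. On the way to `[CH2:5]=[CH:6][C@H:1]([B:8](C)C)C(F)(F)F`, C5-C6 rises to a double bond and C6-C1 drops to a single bond. The double bond has moved over by one position, and the chain now ends in a vinyl group. C6 stays bonded to both of its carbon neighbours, and in the drawn structures boron is bonded to C6 on neither side.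

On both sides boron has three carbon neighbours: two methyl groups and one carbon of the chain. One boron-carbon bond is traded for another, and one carbon-carbon double bond for another. C1 changes character as well. In the starting material it is an alkene carbon with one hydrogen and the trifluoromethyl group. In the product it is a saturated carbon with four different groups on it: hydrogen, trifluoromethyl, boron and C6. That makes it a stereocentre, and the product is drawn as one enantiomer.

Each number in a solvent rests on single points at the gas-phase geometries, in electronic energy at B3LYP-D3(BJ)/def2-SVP, and is set against the gas phase; the barrier is counted from the minimum at the reactant end of the path; up to 0.5 kcal/mol counts as about the same. For this step the calculation finds a barrier of 13.9 kcal/mol in the gas phase. The conductor-like model lowers the barrier by 0.3 kcal/mol in acetonitrile and lowers it by 0.1 kcal/mol in toluene: both count as about the same as in the gas phase. SMD lowers the barrier by 0.4 kcal/mol in acetonitrile and leaves it unchanged to the tenth of a kcal/mol in toluene: both count as about the same as in the gas phase. Which of the two continuum models is used, the conductor-like one or SMD, moves the barrier by no more than 0.5 kcal/mol for either solvent. Charges are IAO charges. The labelled atoms are, as drawn, the boron B8 and the three chain carbons C5, C6 and C1; at them B8-C1 forms, B8-C5 breaks, C5-C6 rises to a double bond and C6-C1 drops to a single bond. The labelled atoms bear 0.27 e less charge, whatever its sign, at the transition state than at the reactant end of the path. In every 100 steps computed alike whose labelled atoms bear over 0.10 e less charge, signs aside, at the transition state, acetonitrile in the conductor-like model lowers the barrier in 31, raises it in 34 and leaves it about the same in 35: this step belongs to the 35 with about the same barrier; in SMD acetonitrile leaves this step's barrier about the same.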